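Start with the drawing: `Cl[C:7]#[N+:6][N-:4]c1ccccc1.CO[C:8]#[C:3]C>>CO[c:8]1[n:4](-c2ccccc2)[n:6][c:7](Cl)[c:3]1C`. In `Cl[C:7]#[N+:6][N-:4]c1ccccc1` a chlorine sits on C7, and C7 is triple-bonded to N6, which carries the formal positive charge. Next along the chain comes N4, with the formal negative charge and a phenyl group. In `C[C:3]#[C:8]OC` the triple bond runs between C3 and C8, with a methyl group on C3 and a methoxy group on C8. Two bonds form: C7-C3 and N4-C8. At the transition state the reacting atoms form a ring of five atoms. In the drawn product `CO[c:8]1[c:3](C)[c:7](Cl)[n:6][n:4]1-c1ccccc1` those atoms stand in one ring, with chlorine on C7, methyl on C3, methoxy on C8 and phenyl on N4.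

So what needs pinning down? How high does the saddle point stand above the two partners once they sit in their complex? And since one saddle point can be quoted as several correct numbers, what does each number say, and how far apart do they lie?

Convention, for later me: what follows is electronic energy at ωB97M-V/def2-TZVP on geometries from B3LYP-D3(BJ)/def2-SVP in the gas phase wherever nothing else is named, with each barrier counted from the complex of the two partners. The starting value for this saddle point is a barrier in electronic energy above the complex of the two partners at ωB97M-V/def2-TZVP//B3LYP-D3(BJ)/def2-SVP in the gas phase that comes to 9.4 kcal/mol.

Now up the list of energy kinds, one at a time. Going from electronic energy to electronic energy with zero-point energy at B3LYP-D3(BJ)/def2-SVP in the gas phase moves the barrier, counted from the complex of the two partners, by 0.1 kcal/mol, which counts as about the same. Written out for this step, that entry is a barrier in electronic energy with zero-point energy above the complex of the two partners at ωB97M-V/def2-TZVP//B3LYP-D3(BJ)/def2-SVP in the gas phase that comes to 9.3 kcal/mol. The next entry for the step is a barrier in enthalpy above the complex of the two partners at ωB97M-V/def2-TZVP//B3LYP-D3(BJ)/def2-SVP in the gas phase that comes to 8.3 kcal/mol.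

Going from electronic energy to free energy (harmonic, 1 atm) at B3LYP-D3(BJ)/def2-SVP in the gas phase raises the barrier, counted from the complex of the two partners, by 3.3 kcal/mol. For this step the calculation has a barrier in free energy (harmonic, 1 atm) above the complex of the two partners at ωB97M-V/def2-TZVP//B3LYP-D3(BJ)/def2-SVP in the gas phase that comes to 12.7 kcal/mol. The free energy of activation is the difference in free energy between the transition state and the chosen starting point, at a given temperature and standard state, and it is the quantity that enters a rate expression.

What happens once the low modes get their own treatment? The step then shows a barrier in free energy (low modes after Grimme, 1 atm) above the complex of the two partners at ωB97M-V/def2-TZVP//B3LYP-D3(BJ)/def2-SVP in the gas phase that comes to 11.0 kcal/mol. Going from electronic energy to free energy (low modes after Grimme, 1 atm) at B3LYP-D3(BJ)/def2-SVP in the gas phase raises the barrier, counted from the complex of the two partners, by 1.6 kcal/mol.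

One item remains, the standard state. How far does the number move when the reference concentration changes? With every mode harmonic, the entry reads as a barrier in free energy (harmonic, 1 M) above the complex of the two partners at ωB97M-V/def2-TZVP//B3LYP-D3(BJ)/def2-SVP in the gas phase that comes to 12.7 kcal/mol. With the low-mode treatment, the final entry is a barrier in free energy (low modes after Grimme, 1 M) above the complex of the two partners at ωB97M-V/def2-TZVP//B3LYP-D3(BJ)/def2-SVP in the gas phase that comes to 11.0 kcal/mol.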